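The question: for the step drawn here, how high is the barrier and how long are the changing bonds at the transition state? The drawn reaction is `C([C@@H](Cc1ccccc1)[OH:2])C(=O)CCc1cc(c(O)cc1)OC.c1(N2CCCC2)cc[n+:7]([C:5](C(C)C)=O)cc1.CC(=O)[O-:1]>>[O:2]([C:5](C(C)C)=O)[C@@H](CC(=O)CCc1ccc(c(c1)OC)O)Cc1ccccc1.[OH:1]C(=O)C.c1cc(cc[n:7]1)N1CCCC1`. The change drawn is an acyl transfer from an acyl pyridinium ion to an alcohol, with a carboxylate taking the proton. The substrate carries a secondary hydroxyl group, O2-H2, on a chain that also holds a ketone and a benzyl group. In the isobutyryl pyrrolidinopyridinium, the acyl carbon C5 is bonded to the positively charged ring nitrogen N7, and that ring carries a pyrrolidino group. The acetate bears its negative charge on O1. In the products, O2 is bonded to C5 in an ester group, O1 bears the former H2, and N7 is a neutral ring nitrogen. O2-C5 and H2-O1 form; C5-N7 and O2-H2 break.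

The forecaster was shown the structures, the changing bonds, the method and what was asked, but no number. The forecaster reasoned that the barrier would come mainly from the branched carbon of the isobutyryl group and from the secondary alcohol. It reasoned that the pyrrolidino group would stabilise the cation and weaken the electrophilicity of C5. Acetate should be a strong base in the gas phase, and the ion pair should place it well for taking the proton.

The forecaster expected a carbonyl carbon close to tetrahedral at the transition state. It reasoned that a neutral pyridine would be a good leaving group and that a tetrahedral adduct retaining C5-N7 should be only weakly stable. The forecaster argued that the attack would be the costly part and that C5-N7 should be stretched but intact. The forecaster expected the proton to have moved toward O1 because alkoxide character developing on O2 would need relief (a mistaken premise, since what losing the proton relieves is oxonium character on the attacking oxygen) and because acetate in the gas phase would pull strongly. It thought the proton would remain shared to some degree, with H2-O1 stretched beyond a normal hydroxyl bond.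

Values are gas-phase electronic energy, measured from the path's first minimum; at the start of the path the molecules form one complex. The energies and coordinates stem from a neural network potential named OrbMol v2. The potential imitates ωB97M-V with def2-TZVPD. Electronic energies were corrected by a small network taught on like steps at the potential's target DFT level. For the step as a whole, the computation gives an energy change of -8.6 kcal/mol from start to end of the path, the products staying together as one complex. The saddle point stands at a barrier of 13.7 kcal/mol, and the blind forecast of 9.5 kcal/mol for the barrier ended up 4.2 kcal/mol too low. Just one starting conformer and arrangement of the partners was followed.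

Now the geometry. Bond orders are of Wiberg's kind, from GFN2-xTB. At O2, the reactant has O2-H2 of length 1.00 Å at the path's reactant end. The saddle point shows a bond order of 0.18 for O2-H2 in the transition structure, with O2-H2 at 1.45 Å at the transition state. For the carbon-oxygen bond to the acyl group, the computed structure has a bond order of 0.43 for O2-C5, with O2-C5 measuring 1.84 Å in the transition state. The product has O2-C5 measuring 1.33 Å at the end of the path.

Next comes the bond to the ring nitrogen. The reactant has a C5-N7 length of 1.46 Å at the start of the path. The saddle point shows a bond order of 0.79 for C5-N7 at the saddle point, with a C5-N7 length of 1.55 Å in the transition structure. The forecast of 1.75 Å for C5-N7 proved 0.20 Å too long.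

The proton on acetate remains. The product has H2-O1 measuring 0.99 Å at the product end. The saddle point shows a bond order of 0.65 for H2-O1 at the transition state, with H2-O1 at 1.05 Å at the saddle. The guess of 1.12 Å for H2-O1 turned out 0.07 Å too long. Electronic energies contain no zero-point energy, while a hydrogen moves in this step. A hydrogen bond that is not drawn joins the former H2 to a carbonyl oxygen (one bond from C5) at the end. At the end of this path the pyridine has left the carbon; a shallow tetrahedral adduct on the way is not ruled out at the reference level.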